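`FC(F)(F)c1cccc([C:4](/[CH:3]=[CH:2]\[CH3:6])=[O:8])c1`

The carbonyl carbon C4 carries an aryl ring with a trifluoromethyl group, and its oxygen is O8. Next to C4 stands the alkene carbon C3, double-bonded to C2, and C2 bears the methyl carbon C6, which holds H6. The reaction as drawn is `FC(F)(F)c1cccc([C:4](/[CH:3]=[CH:2]\[CH3:6])=[O:8])c1>>FC(F)(F)c1cccc(/[C:4](=[CH:3]/[CH:2]=[CH2:6])[OH:8])c1`.

As drawn, from left to right, this step is a [1,5] sigmatropic shift of hydrogen from a methyl group, cis to the carbonyl group, to the oxygen of an enone or enal, giving a dienol.

What has to change? H6 moves from C6 to O8, so the H6-C6 bond breaks and the H6-O8 bond forms. The C6-C2 bond rises to a double bond, the C2-C3 bond drops to a single bond, the C3-C4 bond rises to a double bond and the C4-O8 bond drops to a single bond.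

How high should the barrier be? The forecaster reasoned that the main cost would be stretching a methyl carbon-hydrogen bond that it mistook for a strong unactivated one, though this bond is allylic. It thought the more electronegative oxygen would lower the barrier a little. It judged that the aryl ring with its trifluoromethyl group would make the oxygen a modestly better acceptor and that the essential cost would stay.

And where should the step end? The forecaster reasoned that converting a ketone into an enol would be uphill because the carbon-oxygen double bond would outweigh the carbon-carbon double bond gained. It expected conjugation in the new dienol to recover part of that cost.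

What does the calculation say about the climb? The level is ωB97M-V/def2-TZVP//B3LYP-D3(BJ)/def2-SVP in the gas phase, the energies are given in electronic energy and a barrier is counted from the reactant at its lowest located minimum, unless something else is named. The step faces a barrier of 30.3 kcal/mol above the reactant at its lowest located minimum, in electronic energy at ωB97M-V/def2-TZVP//B3LYP-D3(BJ)/def2-SVP in the gas phase. The blind forecast of 38.0 kcal/mol for the barrier in electronic energy above the reactant at its lowest located minimum at ωB97M-V/def2-TZVP//B3LYP-D3(BJ)/def2-SVP in the gas phase came out 7.7 kcal/mol too high.

Does that figure depend on the functional? Level after level on the same structures (the saddle point and the minima on both sides, from B3LYP-D3(BJ)/def2-SVP), the barrier in electronic energy above the reactant at its lowest located minimum in the gas phase reads 27.3 kcal/mol at B3LYP-D3(BJ)/def2-SVP, 29.8 kcal/mol at M06-2X/6-311+G(d,p), 25.7 kcal/mol at PBE0-D3(BJ)/def2-SVP, 26.1 kcal/mol at PBE0-D3(BJ)/def2-TZVP and 30.3 kcal/mol at ωB97M-V/def2-TZVP.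

Each of the others can be set against the functional that made the geometries. In a first comparison, from B3LYP-D3(BJ)/def2-SVP to M06-2X/6-311+G(d,p)//B3LYP-D3(BJ)/def2-SVP the barrier, counted from the reactant at its lowest located minimum, rises by 2.5 kcal/mol; both barriers are in electronic energy in the gas phase. In a second, from B3LYP-D3(BJ)/def2-SVP to PBE0-D3(BJ)/def2-SVP//B3LYP-D3(BJ)/def2-SVP the barrier, counted from the reactant at its lowest located minimum, falls by 1.6 kcal/mol; both barriers are in electronic energy in the gas phase. In a third, from B3LYP-D3(BJ)/def2-SVP to PBE0-D3(BJ)/def2-TZVP//B3LYP-D3(BJ)/def2-SVP the barrier, counted from the reactant at its lowest located minimum, falls by 1.2 kcal/mol; both barriers are in electronic energy in the gas phase.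

What do continuum treatments do to the barrier? With the first of three, at B3LYP-D3(BJ)/def2-SVP, in electronic energy, a conductor-like polarizable continuum model of toluene in place of the gas phase moves the barrier, counted from the reactant at its lowest located minimum, by 0.5 kcal/mol: the two values count as about the same. With the second, at B3LYP-D3(BJ)/def2-SVP, in electronic energy, the SMD (solvation model based on density) continuum model of toluene in place of the gas phase moves the barrier, counted from the reactant at its lowest located minimum, by 0.5 kcal/mol: the two values count as about the same. With the third, at B3LYP-D3(BJ)/def2-SVP, in electronic energy, the SMD (solvation model based on density) continuum model of acetonitrile in place of the gas phase moves the barrier, counted from the reactant at its lowest located minimum, by 0.9 kcal/mol: the two values count as about the same.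

Where does the step lead? The path has a reaction energy of 9.8 kcal/mol between the minima at the two ends of the path, in electronic energy at ωB97M-V/def2-TZVP//B3LYP-D3(BJ)/def2-SVP in the gas phase. The geometry's functional gives a reaction energy of 9.9 kcal/mol between the minima at the two ends of the path, in electronic energy at B3LYP-D3(BJ)/def2-SVP in the gas phase. The calculation adds a reaction energy of 9.6 kcal/mol between the reactant and the product, each at its lowest located minimum, in electronic energy at ωB97M-V/def2-TZVP//B3LYP-D3(BJ)/def2-SVP in the gas phase. The blind forecast of 10.0 kcal/mol for the reaction energy in electronic energy between the reactant and the product, each at its lowest located minimum at ωB97M-V/def2-TZVP//B3LYP-D3(BJ)/def2-SVP in the gas phase came out 0.4 kcal/mol too high, which counts as a hit.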